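`C[C:9]#[N+:3][O-:1].C[C:8](c1ncco1)=[O:4]`

Two bonds have to be made, C9-O4 and O1-C8, and you read both off this reaction: `C[C:9]#[N+:3][O-:1].C[C:8](c1ncco1)=[O:4]>>C[C:9]1=[N:3][O:1][C@@:8](C)(c2ncco2)[O:4]1`. The step drawn here, read from left to right, is a 1,3-dipolar cycloaddition of a nitrile oxide to a carbonyl group. What are the two molecules? One is the nitrile oxide `C[C:9]#[N+:3][O-:1]`: a chain of C9, N3 and O1, with a methyl group on C9, a formal positive charge on N3, a formal negative charge on O1, and C9-N3 drawn as a triple bond. Its partner is the ketone `C[C:8](=[O:4])c1ncco1`, whose carbonyl carbon C8 carries a methyl group and an oxazole ring and whose carbonyl oxygen is O4. Which atom goes to which? C9 takes O4, and O1 takes C8. In the same step O4-C8 drops to a single bond and C9-N3 drops to a double bond. At the saddle point the reacting atoms form a ring of five atoms. What is new in the product `C[C:9]1=[N:3][O:1][C@@:8](C)(c2ncco2)[O:4]1`? It has a ring closed by C9-O4 and O1-C8, and it has no formal charges. C8 now bears O1 and O4 along with its methyl group and the oxazole ring, and C9 bears O4, its methyl group and the double bond to N3. Barriers from the separated molecules, in electronic energy, in the gas phase, on geometries optimised at B3LYP-D3(BJ)/def2-SVP. The barrier of this step: 14.5 kcal/mol at B3LYP/def2-SVP; 8.8 kcal/mol at B3LYP-D3(BJ)/def2-SVP; the move, -5.7 kcal/mol. Of its class 69 steps are computed alike: for them that move has a median of -5.5 kcal/mol, and eight of ten lie between -6.5 kcal/mol and -4.8 kcal/mol: this step lies inside that span. A next step of this class computed alike: its barrier at B3LYP/def2-SVP plus the class's median, give or take 1.0 kcal/mol, is what to expect at B3LYP-D3(BJ)/def2-SVP: it held in eight of ten or more of these steps. Taken as it is, this step's barrier at B3LYP/def2-SVP misses the one at B3LYP-D3(BJ)/def2-SVP by 5.7 kcal/mol; adding the median gives 9.0 kcal/mol and leaves 0.2 kcal/mol: within the allowance. This step is one of the 69 steps counted.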